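The question is which bonds change between which atoms in the step `C[C:4]1=[CH:2][CH2:8][S:9](=O)(=O)[CH2:5][CH:3]=[C:7]1c1ccco1>>C/[C:4]([CH:2]=[CH2:8])=[C:7](\c1ccco1)[CH:3]=[CH2:5].O=[S:9]=O`, and what margin to keep on the barrier of a further step of its class. In the reactant `C[C:4]1=[CH:2][CH2:8][S:9](=O)(=O)[CH2:5][CH:3]=[C:7]1c1ccco1`, S9 carries two oxygen atoms and stands between the ring methylene carbons C8 and C5. C8 is bonded to the alkene carbon C2, and C5 is bonded to the alkene carbon C3; C2 and C3 each bear one hydrogen. C2 is double-bonded to C4, which bears the methyl group, and C3 is double-bonded to C7, which bears the furan ring through the ring carbon next to its oxygen. A single bond joins C4 and C7 and closes the seven-membered ring. As drawn, from left to right, this step is a cheletropic loss of sulfur dioxide from a 2,7-dihydrothiepine 1,1-dioxide to a hexa-1,3,5-triene whose middle double bond is cis along the chain. In the triene that forms, the chain runs cis through the middle double bond, so the two other groups on that bond, one of them a methyl group, stand cis to each other; whether the bond is labelled E or Z depends only on the priority ranks of its groups. C8-S9 breaks and C5-S9 breaks in the same step, and S9 leaves with its two oxygen atoms as `O=S=O`. The six carbons C8, C2, C4, C7, C3 and C5 now form the open chain of `[CH2:8]=[CH:2]/[C:4](C)=[C:7](\[CH:3]=[CH2:5])c1ccco1`. In this chain, C8-C2 rises to a double bond and C3-C5 rises to a double bond, and C8 and C5 are each a methylene end. C4-C7 rises to a double bond, the middle one of the chain. C2-C4 drops to a single bond, and C7-C3 drops to a single bond. Measured from the reactant at its lowest located minimum, the two barriers share one level, B3LYP-D3(BJ)/def2-SVP in the gas phase, which also gave geometries and harmonic frequencies; in this class one molecule passes through the saddle point. Zero-point energy is what a molecule's vibrations keep at absolute zero; a barrier takes in its change from starting point to saddle point. A correction of -2.8 kcal/mol leads from this step's barrier of 21.7 kcal/mol in electronic energy to 18.9 kcal/mol with zero-point energy. Over 109 counted steps of the class: a median correction of -2.7 kcal/mol, -3.0 kcal/mol to -2.5 kcal/mol for four in five; this step's correction lies inside that range. To estimate a further step of this class, take 2.7 kcal/mol off its electronic barrier and expect to be within 0.3 kcal/mol, as for at least four in five counted steps. Checked on this step itself: 19.0 kcal/mol from the rule, 18.9 kcal/mol from the calculation, a distance of 0.1 kcal/mol, inside the margin. B3LYP-D3(BJ)/def2-SVP puts this step's electronic barrier too low: on the same geometries ωB97M-V/def2-TZVP gives 39.5 kcal/mol.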